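`CC[C@@:7]1(c2cc(F)cc(F)c2)[CH2:9][C:1](=O)[O:6]1>>CC[C:7](c1cc(F)cc(F)c1)=[CH2:9].O=[C:1]=[O:6]`

`CC[C@:7]1(c2ccccn2)[CH2:9][C:1](=O)[O:6]1>>CC[C:7](c1ccccn1)=[CH2:9].O=[C:1]=[O:6]`

The two reactions drawn here belong to one class: read from left to right, each is a loss of carbon dioxide from a beta-lactone ([2+2] cycloreversion to an alkene).

Single change between the two, handedness aside: the ring on C7 is a 3,5-difluorophenyl group in the 3,5-difluorophenyl member and a 2-pyridyl group in the 2-pyridyl member. Everything else in the drawings is shared, except that C7 is drawn with opposite handedness in the two reactants, which does not affect the barriers. Each reactant is a lactone with a four-membered ring. Walking round that ring: C7, C9, C1, O6, then back to C7. C7 has four non-hydrogen neighbours: O6, C9, an ethyl group and the varied ring. C9 is a methylene carbon. C1 is the carbonyl carbon, bonded to C9, to O6 and to the carbonyl oxygen outside the ring.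

Bond changes, the same for both members: C9-C1 breaks and C7-O6 breaks, which opens the ring at two opposite edges. C9-C7 rises to a double bond, and O6-C1 rises to a double bond.

The changed group sits directly on C7, an atom whose bond to O6 is lost. In the 3,5-difluorophenyl member, the two fluorine atoms stand meta to the ring carbon bonded to C7. In the 2-pyridyl member, the ring nitrogen is bonded directly to the ring carbon attached to C7. These fluorine and nitrogen atoms keep all their drawn bonds.

Products for each member: carbon dioxide, built from C1, O6 and the carbonyl oxygen, and an alkene with its double bond between C7 and C9. C9 is the methylene end of that alkene, and C7 keeps the ethyl group and the varied ring.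

At 1.0 kcal/mol or less a gap counts as too close to call; each structure is the one optimised at B3LYP-D3(BJ)/def2-SVP, whatever the level of its energy; electronic energy and the gas phase apply to every barrier here; both members' barriers are counted from the reactant at its lowest located minimum.

The 3,5-difluorophenyl member comes to a barrier of 34.0 kcal/mol at B3LYP-D3(BJ)/def2-SVP, the 2-pyridyl member to one of 32.8 kcal/mol; the gap is 1.2 kcal/mol, and the lower barrier is the 2-pyridyl member's.

For the 3,5-difluorophenyl member the barrier at ωB97M-V/def2-TZVP is 40.2 kcal/mol, for the 2-pyridyl member it is 40.1 kcal/mol; at 0.1 kcal/mol apart the two are too close to call.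

Going from B3LYP-D3(BJ)/def2-SVP to ωB97M-V/def2-TZVP, the barrier of the 3,5-difluorophenyl member moves by +6.2 kcal/mol, that of the 2-pyridyl member by +7.3 kcal/mol; with its sign, as the 2-pyridyl member's barrier less the 3,5-difluorophenyl member's, the gap reads -1.2 kcal/mol and then -0.1 kcal/mol: a move of 1.1 kcal/mol.

With 196 pairs of 106 reactions of this class counted, by size, the median move is 6.1 kcal/mol for a barrier and 0.8 kcal/mol for a gap, and eight gaps of ten move by 2.0 kcal/mol or less; the order that is called at B3LYP-D3(BJ)/def2-SVP, in 151 pairs, stands at ωB97M-V/def2-TZVP in 119, is turned round in 4 and is too close to call in 28; the count takes in this pair too.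

Turning to a further pair of the class, the gap at B3LYP-D3(BJ)/def2-SVP carries over to ωB97M-V/def2-TZVP as it is, within 2.0 kcal/mol in eight cases of ten; the barriers themselves move at least twice as far: 6.1 kcal/mol in the median against 0.8 kcal/mol; the 2.0 kcal/mol comes from the spread of the gaps' moves and says nothing of the error of either level.

This pair's gap moves by 1.1 kcal/mol, within the allowance of 2.0 kcal/mol; the 2-pyridyl member has the lower barrier at B3LYP-D3(BJ)/def2-SVP; at ωB97M-V/def2-TZVP the two are too close to call.

How often such an estimate holds was counted on some computed cases of the class; for further cases it may hold less often.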